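I start with the drawing, left to right: `COC[C@H:4]1[CH2:3][CH:1]=[N:8]1>>COC/[CH:4]=[N:8]\[CH:1]=[CH2:3]`. C4 carries a methoxymethyl group and one hydrogen. C3, next to it, is a plain methylene with two hydrogens. C1 carries one hydrogen and is double-bonded to N8. N8 is singly bonded to C4. The ring in the reactant has four atoms. On the right I see an open chain, with the methoxymethyl group still on C4.

I go through the changes one at a time. C3-C4 breaks. C3-C1 rises to a double bond. N8-C4 rises to a double bond. C1-N8 drops to a single bond. The step drawn here, read from left to right, is a four-electron ring opening of a 1-azetine.

That settles the bookkeeping. Now my questions. How high is the saddle point between these two ends? What height does each kind of energy give it? From which minimum do I count? Where does the step land?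

I fix my convention now: what follows is electronic energy at ωB97M-V/def2-TZVP on geometries from B3LYP-D3(BJ)/def2-SVP in the gas phase wherever nothing else is named, with each barrier counted from the reactant at its lowest located minimum. The calculation gives a barrier in electronic energy above the reactant at its lowest located minimum at ωB97M-V/def2-TZVP//B3LYP-D3(BJ)/def2-SVP in the gas phase that comes to 38.0 kcal/mol.

I take the kinds of energy in turn. Zero-point energy is my next term, and I write down a barrier in electronic energy with zero-point energy above the reactant at its lowest located minimum at ωB97M-V/def2-TZVP//B3LYP-D3(BJ)/def2-SVP in the gas phase that comes to 36.6 kcal/mol. Enthalpy comes next, and I note a barrier in enthalpy above the reactant at its lowest located minimum at ωB97M-V/def2-TZVP//B3LYP-D3(BJ)/def2-SVP in the gas phase that comes to 36.5 kcal/mol. For free energy I have a barrier in free energy (harmonic, 1 atm) above the reactant at its lowest located minimum at ωB97M-V/def2-TZVP//B3LYP-D3(BJ)/def2-SVP in the gas phase that comes to 36.9 kcal/mol. The treatment of low modes is the next choice, and I take a barrier in free energy (low modes after Grimme, 1 atm) above the reactant at its lowest located minimum at ωB97M-V/def2-TZVP//B3LYP-D3(BJ)/def2-SVP in the gas phase that comes to 36.8 kcal/mol.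

The standard state is the last choice. The standard state of a free energy for dissolved species is the reference concentration at which each of them is counted. I go back to the harmonic treatment and write a barrier in free energy (harmonic, 1 M) above the reactant at its lowest located minimum at ωB97M-V/def2-TZVP//B3LYP-D3(BJ)/def2-SVP in the gas phase that comes to 36.9 kcal/mol. With the low modes after Grimme once again, I hold a barrier in free energy (low modes after Grimme, 1 M) above the reactant at its lowest located minimum at ωB97M-V/def2-TZVP//B3LYP-D3(BJ)/def2-SVP in the gas phase that comes to 36.8 kcal/mol.

Now the zero of the count. Up to here, every barrier starts from the reactant at its lowest located minimum. The path itself starts from the minimum at its reactant end, and that is a starting point of its own. Counted from there, the calculation has a barrier in electronic energy above the minimum at the reactant end of the path at ωB97M-V/def2-TZVP//B3LYP-D3(BJ)/def2-SVP in the gas phase that comes to 37.2 kcal/mol.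

That leaves the open chain at the end of the path. The step has a reaction energy in electronic energy between the minima at the two ends of the path at ωB97M-V/def2-TZVP//B3LYP-D3(BJ)/def2-SVP in the gas phase that comes to -1.6 kcal/mol. The path shows a reaction energy in electronic energy between the minima at the two ends of the path at B3LYP-D3(BJ)/def2-SVP in the gas phase that comes to -5.3 kcal/mol.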